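In `C[C:1]1=[CH:8][CH2:6][CH:3]=[C:5](c2ccc([N+](=O)[O-])cc2)[CH2:10]1>>C[c:1]1[cH:8][cH:6][cH:3][c:5](-c2ccc([N+](=O)[O-])cc2)[cH:10]1.[H][H]`, the one bond to be made is H6-H10, and the two to be broken are H6-C6 and C10-H10. The step drawn here, read from left to right, is a loss of dihydrogen from a cyclohexa-1,4-diene to an arene. The reactant, `C[C:1]1=[CH:8][CH2:6][CH:3]=[C:5](c2ccc([N+](=O)[O-])cc2)[CH2:10]1`, is a six-membered carbocycle whose ring runs C1, C8, C6, C3, C5, C10 and back to C1. Its two double bonds are C8-C1 and C5-C3, separated on one side by C6 and on the other by C10. C6 and C10 are the ring's two methylene carbons and stand opposite each other. Each gives up one hydrogen: H6 from C6, H10 from C10. The second hydrogen on each of them stays on the ring. C8 and C3 each carry one hydrogen. C1 carries a methyl group. C5 carries a phenyl ring with a nitro group para to the bond to C5. Both substituted carbons, C1 and C5, are direct neighbours of C10, while C6 has the unsubstituted C8 and C3 as its neighbours. The two departing hydrogens share no carbon, so the new bond H6-H10 joins atoms from two separate ring positions. Four single ring bonds, C6-C8, C6-C3, C1-C10 and C10-C5, gain double-bond character. C8-C1 and C5-C3 give up their drawn double bonds and become ring bonds of the arene. The products are `C[c:1]1[cH:8][cH:6][cH:3][c:5](-c2ccc([N+](=O)[O-])cc2)[cH:10]1`, in which the six-membered ring is now an arene with one hydrogen each on C6 and C10, and `[H][H]`, the new dihydrogen made of H6 and H10. Barriers from the reactant at its lowest located minimum, in electronic energy, in the gas phase, on geometries optimised at B3LYP-D3(BJ)/def2-SVP. At B3LYP/def2-SVP this step's barrier is 48.7 kcal/mol, at B3LYP-D3(BJ)/def2-SVP 46.4 kcal/mol: a move by -2.3 kcal/mol. Eight of ten of the 73 steps of its class computed alike show a move between -2.5 kcal/mol and -1.8 kcal/mol, with a median of -2.3 kcal/mol: this step lies inside that span. What to allow for on a next step of this class computed alike: 0.5 kcal/mol around the barrier at B3LYP/def2-SVP with the class's median added, as in eight of ten or more of these steps. Tried on this step: 46.4 kcal/mol expected, 46.4 kcal/mol found at B3LYP-D3(BJ)/def2-SVP: off by 0.0 kcal/mol, inside the allowance.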